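On seeing `O=[C:8](c1ccc(-c2nnn(c2)-c2ccc([N+](=O)[O-])cc2)cc1)[O-:7].C[CH2:2][Br:3]>>c1cc([C:8]([O:7][CH2:2]C)=O)ccc1-c1nnn(c1)-c1ccc([N+]([O-])=O)cc1.[Br-:3]`, the forecaster reasoned that the carboxylate would be a modest nucleophile because its charge would be shared over two oxygens. The forecaster argued that the aryl ring, the triazole and the distant nitrophenyl unit would spread that charge further (a mistake, since resonance shares it between the oxygens and cannot carry it into the rings) and should lower the nucleophilicity of O7 somewhat compared with a simple acetate. Bromide was expected to be a good leaving group, and that should keep the barrier moderate. The methyl group on C2 should add a small penalty. The forecaster expected the step to release a modest amount of energy because bromide should be a very stable anion. It reasoned that a weak oxygen nucleophile and this modest driving force should give a fairly central or slightly late transition state. It guessed a value for the barrier and a length for each of O7-C2 and C2-Br3 in the transition structure.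

The substrate `c1(-c2ccc([C:8](=O)[O-:7])cc2)nnn(c1)-c1ccc(cc1)[N+](=O)[O-]` carries its carboxylate on a benzene ring, the benzene ring is joined to a five-membered triazole ring, and the triazole bears a nitrophenyl group. The bromoethane `C[CH2:2][Br:3]` bears Br3 on C2. Between reactants and products, O7-C2 forms and C2-Br3 breaks. The change drawn is a displacement of halide from an alkyl halide by a carboxylate.

The neural network potential OrbMol v2 produced both energies and geometries. Gas-phase electronic energy is meant, counted from the partners' complex, where nothing else is named. This step has a barrier that comes to 18.6 kcal/mol. The blind guess of 19.0 kcal/mol for the barrier ended up 0.4 kcal/mol too high. The path started from a single starting conformer.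

Charges and Wiberg bond orders are those of GFN2-xTB. The three bonds at the reacting centre show a bond order of 0.35 for O7-C2 in the transition structure, a bond order of 0.43 for C2-Br3 and a bond order of 1.32 for C8-O7. Around C2 the geometry places O7-C2-Br3 at 163° at the saddle. Between the two partners, the substrate has given up charge at the transition state, and the bromoethane has taken up charge at the transition state.

Now the lengths of the two bonds. The product has O7-C2 at 1.44 Å at the path's product end. Against that stands O7-C2 measuring 2.01 Å at the transition state. The guess of 2.03 Å for O7-C2 was 0.02 Å too long. For the leaving bromide the comparison is C2-Br3 measuring 1.98 Å at the reactant end and C2-Br3 measuring 2.52 Å at the saddle. The forecast of 2.42 Å for C2-Br3 proved 0.10 Å too short. The potential stands in for ωB97M-V in def2-TZVPD.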